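The forecaster in this case could see the structures and the bonds that change, and it could see no number from the calculation. The reaction as drawn is `n1n[c:3]([O-:1])cc(C)c1/C=C/c1ccc(-n2cncc2)cc1.C(=C)[CH2:4][Br:6]>>n1n[c:3]([O:1][CH2:4]C=C)cc(c1/C=C/c1ccc(cc1)-n1cncc1)C.[Br-:6]`. As drawn, the step is a displacement of halide from an alkyl halide by an aryloxide. The substrate carries its formal negative charge on O1, which is bonded to C3 of a six-membered ring with two adjacent nitrogen atoms. A styryl arm on that ring ends in a benzene ring bearing an imidazolyl group. In the allyl bromide, C4 carries the vinyl group and Br6. O1-C4 forms and C4-Br6 breaks in this step.

The forecaster reasoned that the negative charge was spread over O1, the ring nitrogens and the ring carbons. It reasoned that the diazine ring would hold that charge firmly and that the styryl arm would disperse it further. The forecaster judged O1 to be a soft and weak nucleophile, and that should raise the barrier. The forecaster thought that the unhindered allylic carbon would offset this, and the vinyl group should stabilise the transition state. Bromide should also be a good leaving group. From these the forecaster inferred a value for the barrier. The forecaster pictured a fairly balanced transition state. It expected C4-Br6 to be stretched and O1-C4 to remain long, and it put a figure on each.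

The source of both energies and geometries is a neural network potential named OrbMol v2. The zero is the complex of the two partners, with gas-phase free energy (298 K, 1 atm, low modes after Grimme), unless noted. For this displacement the calculation yields a 15.0 kcal/mol barrier, and the blind forecast of 13.0 kcal/mol for the barrier came out 2.0 kcal/mol too low. The barrier rests on a single starting conformer.

Wiberg bond orders and charges are from GFN2-xTB. For the bonds at issue, the computed structure has O1-C4 with a bond order of 0.27 in the transition state, C4-Br6 with a bond order of 0.49 and C3-O1 with a bond order of 1.42. The substrate has given up charge at the saddle point, and the allyl bromide has taken up charge at the transition state.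

For the leaving group, the computation yields a C4-Br6 distance of 1.98 Å at the start of the path. The same bond appears as C4-Br6 at 2.47 Å at the saddle point, and the forecast of 2.32 Å for C4-Br6 lay 0.15 Å too short. On the oxygen side, the computed geometry has an O1-C4 separation of 1.45 Å at the end of the path. The same pair of atoms shows O1-C4 of length 2.08 Å at the saddle point, and the guess of 2.02 Å for O1-C4 came out 0.06 Å too short. The potential was built to copy ωB97M-V with def2-TZVPD.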